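Bonds to make and break in this step, labels as drawn: `c1cc([N+:8]([CH-:9][CH:4]=[CH2:5])=[CH2:6])co1>>c1cc([N:8]2[CH:9]=[CH:4][CH2:5][CH2:6]2)co1`. The step drawn here, read from left to right, is a 1,5-electrocyclisation of a C-vinyl azomethine ylide. The one new bond is C6-C5, and no atom leaves its partner. N8-C6 drops to a single bond, C4-C5 drops to a single bond, and C9-C4 rises to a double bond. Left side: a molecule with an open reacting chain and two formal charges. N8 carries the plus charge and a double bond to C6, a methylene end. C9 carries the minus charge and one hydrogen, and it has single bonds to N8 and C4. C4 has one hydrogen and a double bond to C5, the other methylene end. The third substituent on N8 is a furan ring, attached through a ring carbon one atom removed from the oxygen. Right side: a neutral molecule holding a five-membered ring of one nitrogen and four carbons. In the product, C5 and C6 are both methylene carbons, C9 and C4 each keep their one hydrogen, and N8 stands between C6 and C9. Only the level of the energy changes: the geometries are those of B3LYP-D3(BJ)/def2-SVP; each reaction energy is taken between the reactant and the product, each at its lowest located minimum; the energies are electronic, in the gas phase. The reaction energy of this step is -41.9 kcal/mol at B3LYP-D3(BJ)/def2-SVP, -39.2 kcal/mol at B3LYP-D3(BJ)/def2-TZVP, a shift of +2.7 kcal/mol. Among the 124 steps counted for this class, shifts run from +2.3 kcal/mol to +3.9 kcal/mol in eight cases of ten, with a median of +2.9 kcal/mol; this step is among those counted and lies inside that span. As to a further step of the class, the class's rule gives its reaction energy at B3LYP-D3(BJ)/def2-TZVP as the one at B3LYP-D3(BJ)/def2-SVP plus 2.9 kcal/mol; the margin is 1.0 kcal/mol, as far as that span reaches from the median; it is the shift's spread that the margin measures: how near either level comes to the true value is another matter. Worked on this step, -41.9 kcal/mol plus 2.9 kcal/mol makes -39.0 kcal/mol; the value computed at B3LYP-D3(BJ)/def2-TZVP is -39.2 kcal/mol; the difference, 0.2 kcal/mol, is inside the margin.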